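`Cl[C:9]1=[CH:2][CH:4]=[CH:5]C1.COC(=O)[CH:7]=[CH2:1]`

One transition state for both new bonds: that is what the forecaster pictured on seeing the two structures. I retell its reasoning before I look at any number.

The forecaster reasoned that the ester group on C7 would pull electron density out of the alkene. It expected C1, the bare methylene end, to be the end that seeks a nucleophile. The forecaster thought that the bond at C7 would trail and that the bond at C1 would be further along. It also expected the chlorine on C9 to stretch C9-C1 somewhat, yet it guessed that C9-C1 would stay the shorter of the two new bonds. For the barrier, the forecaster assumed a small electronic cost for a cyclic diene of this kind with a simple acrylate. It expected the joining of two molecules into one to carry a heavy entropy cost, so the free energy barrier should come out well above the electronic one. Both new bonds should still stand beyond their final lengths at the saddle point, so the forecaster judged the transition state to be early.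

Now I go through the structures myself. The labelled reaction is `Cl[C:9]1=[CH:2][CH:4]=[CH:5]C1.COC(=O)[CH:7]=[CH2:1]>>COC(=O)[C@@H:7]1[C@@H:5]2C[C@@:9](Cl)([CH:2]=[CH:4]2)[CH2:1]1`. To fix the names: partner A is `Cl[C:9]1=[CH:2][CH:4]=[CH:5]C1`, which bears C2, C4, C5 and C9, and partner B is `[CH2:1]=[CH:7]C(=O)OC`, which bears C1 and C7. I read the drawing. C9 carries the chlorine and sits at one end of the diene. C5 sits at the other end. C9-C1 forms. C5-C7 forms. Inside the diene, C2-C4 rises to a double bond. C9-C2 drops to a single bond, and so does C4-C5. In the alkene, C1-C7 drops to a single bond. The reacting atoms close a ring of six atoms at the saddle point, in the exo arrangement with the ester s-cis.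

I start with geometry. How long is the bond at the chlorine-bearing carbon? The optimised saddle point has a C9-C1 distance of 2.12 Å at the transition state. On this distance, the forecast of 2.17 Å for C9-C1 came out 0.05 Å too long, which counts as a hit. Next, the bond at the ester-bearing carbon. Here I find a C5-C7 distance of 2.35 Å. The forecast of 2.38 Å for C5-C7 came out 0.03 Å too long, which counts as a hit.

How far have the two bonds come? I need a definition: by bond order is meant the Wiberg bond order in the IAO basis, by charge the IAO charge, at B3LYP-D3(BJ)/def2-SVP. With that fixed, C9-C1 stands at 43% of its change in bond order at the transition state, and C5-C7 stands at 32% of its change in bond order. In the calculation, on average the two forming bonds stand at 38% of their change in bond order. As for where the saddle point lies on the path, the blind forecast that the transition state would be early holds: the saddle point is early.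

Now the energy. One convention for what comes next: energies are given in free energy (low modes after Grimme, 1 atm) at ωB97M-V/def2-TZVP//B3LYP-D3(BJ)/def2-SVP in the gas phase, unless something else is named, and a barrier is counted from the separated molecules. I split the electronic part into its terms, where the 17.2 kcal/mol of electronic energy to distort partner A, the 8.5 kcal/mol of electronic energy to distort partner B and the electronic interaction energy of -18.5 kcal/mol between them add up to the barrier of 7.2 kcal/mol in electronic energy above the separated molecules at B3LYP-D3(BJ)/def2-SVP in the gas phase. Then the free energy. The climb to the saddle point comes out as a barrier of 29.1 kcal/mol in free energy (low modes after Grimme, 1 atm) above the separated molecules at ωB97M-V/def2-TZVP//B3LYP-D3(BJ)/def2-SVP in the gas phase. The height of the climb: the blind forecast of 27.5 kcal/mol for the barrier in free energy (low modes after Grimme, 1 atm) above the separated molecules at ωB97M-V/def2-TZVP//B3LYP-D3(BJ)/def2-SVP in the gas phase came out 1.6 kcal/mol too low, which counts as a hit.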